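`c1ccc(C/[N:6]=[CH:8]/[CH:5]=[CH:7]\[CH3:3])cc1`

What route does H3 take from C3 to N6 in the step `c1ccc(C/[N:6]=[CH:8]/[CH:5]=[CH:7]\[CH3:3])cc1>>c1ccc(C[NH:6]/[CH:8]=[CH:5]\[CH:7]=[CH2:3])cc1`, and how high is its barrier?

On the left, N6 carries the benzyl group and is doubly bonded to C8. C8 bears a hydrogen and is joined to C5, C5 is doubly bonded to C7, and C7 carries the methyl carbon C3, which holds H3. On the right, N6 still carries the benzyl group and now holds the former H3, and the chain through C8, C5 and C7 ends in a methylene group at C3. H3-C3 breaks and the new bond H3-N6 forms. Along the chain, C3-C7 rises to a double bond, C5-C8 rises to a double bond, C7-C5 drops to a single bond and C8-N6 drops to a single bond. The step drawn here, read from left to right, is a [1,5] sigmatropic shift of hydrogen from a methyl group, cis to the imine carbon and facing the lone pair of nitrogen, to the nitrogen of a 1-azadiene, giving a dienamine.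

The forecaster reasoned that the breaking at C3 and the making at N6 belong to one cyclic array, so the path should have a single stage with one transition state and no intermediate. The forecaster expected H3-C3 to change ahead of H3-N6 because that bond would have to stretch before H3 came close enough to N6 to begin bonding. Reactant and product should be of comparable stability, so the transition state should sit near the midpoint of the hydrogen transfer. The forecaster judged that the barrier would have to pay for stretching a strong bond at C3 inside a cyclic transition state.

The path itself comes next. What follows is electronic energy at B3LYP-D3(BJ)/def2-SVP in the gas phase, with each barrier counted from the minimum at the reactant end of the path, wherever nothing else is named. By bond order is meant the Wiberg bond order in the IAO basis. On the shape of the profile, the blind forecast that the path would run in one stage holds: the path has a single stage.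

Where does the transition state lie? The transition state comes at 44% of the stretch of the path in which the bonds change. The blind forecast that the transition state would be central holds: early or late is judged here by the bond orders: on average the two forming and breaking bonds have come 51% of their way at the transition state (early under 40%, late over 60%), which makes it central; the place on the way, in per cent of the stretch, is a second measure. The bonds to look at there are H3-N6 and H3-C3: 44% of the way along the stretch of the path in which the bonds change, the electronic energy at B3LYP-D3(BJ)/def2-SVP in the gas phase lies 25.7 kcal/mol above the minimum at the reactant end of the path; H3-N6 measures 1.34 Å (bond order 0.44), H3-C3 measures 1.40 Å (0.45).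

How high is the barrier? The calculation gives a 29.0 kcal/mol barrier at ωB97M-V/def2-TZVP//B3LYP-D3(BJ)/def2-SVP in the gas phase, in electronic energy, above the minimum at the reactant end of the path. Next to it stands a 25.7 kcal/mol barrier at B3LYP-D3(BJ)/def2-SVP in the gas phase, in electronic energy, above the minimum at the reactant end of the path. The blind forecast of 33.0 kcal/mol for the barrier in electronic energy above the minimum at the reactant end of the path at B3LYP-D3(BJ)/def2-SVP in the gas phase lies 7.3 kcal/mol over the calculated value.

Do H3-C3 and H3-N6 change together or one after the other? H3-C3 is half changed at 43% of the stretch of the path in which the bonds change, and H3-N6 is half changed at 45% of that stretch. The blind forecast that H3-C3 would change before H3-N6 along the path stays open: the calculation does not settle it.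

The next point to read concerns H3-N6 and H3-C3 once more: 76% of the way along the stretch of the path in which the bonds change, the electronic energy at B3LYP-D3(BJ)/def2-SVP in the gas phase lies 12.6 kcal/mol above the minimum at the reactant end of the path; H3-N6 measures 1.04 Å (bond order 0.79), H3-C3 measures 1.78 Å (0.09). From the point at 76% of that stretch the energy has 11.2 kcal/mol yet to fall to the minimum at the product end of the path. The step has a 1.4 kcal/mol reaction energy at B3LYP-D3(BJ)/def2-SVP in the gas phase, in electronic energy, between the minima at the two ends of the path.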